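`[CH:9]#[N+:6][NH-:2].CC(=O)[C:5]1=[CH:7]C(=O)C=CC1=O`

Ring of the reacting atoms at the saddle point of this step: five atoms, C9, N6, N2, C7 and C5, and every bond that changes lies in it. The step as drawn is `[CH:9]#[N+:6][NH-:2].CC(=O)[C:5]1=[CH:7]C(=O)C=CC1=O>>CC(=O)[C@@:5]12C(=O)C=CC(=O)[C@@H:7]1[NH:2][N:6]=[CH:9]2`.

Take the three-atom reactant `[CH:9]#[N+:6][NH-:2]` by itself. C9 carries one hydrogen and a triple bond to N6. N6 bears the formal positive charge and a single bond to N2. N2 carries one hydrogen and the formal negative charge. The two ends of this chain, C9 and N2, are the atoms that must take on new partners.

The other reactant, `CC(=O)[C:5]1=[CH:7]C(=O)C=CC1=O`, is a six-membered carbon ring with two ring carbonyl groups and two ring carbon-carbon double bonds. The double bond that reacts is the one between C5 and C7. C5 bears the acetyl group and C7 bears a hydrogen, and each of these two atoms has one ring carbonyl carbon as a neighbour.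

Which end of the chain goes to which ring carbon? The product `CC(=O)[C@:5]12[CH:9]=[N:6][NH:2][C@H:7]1C(=O)C=CC2=O` answers that as drawn: C9 sits on C5, and N2 sits on C7. So two bonds form, C9-C5 and N2-C7, and no bond breaks. C9-N6 goes from triple to double and keeps the hydrogen on C9. C5-C7 drops to a single bond. N2 keeps its hydrogen, and the formal charges of the chain are gone in the product. C5 now has four carbon neighbours: the acetyl carbon, a ring carbonyl carbon, C7 and C9. The six-membered ring survives and shares C5-C7 with the new nitrogen-containing ring.

How high is the saddle point between the two partners?

Energies are electronic, at B3LYP-D3(BJ)/def2-SVP; the barrier is counted from the complex of the two partners; each number in a solvent rests on single points at the gas-phase geometries and is set against the gas phase; 0.5 kcal/mol or less counts as about the same. The calculation gives this step a barrier of 5.1 kcal/mol in the gas phase. For acetonitrile, the conductor-like model lowers the barrier by 2.9 kcal/mol; SMD lowers it by 2.6 kcal/mol. The acetyl group on C5 stands outside the ring of changing bonds. For toluene, the conductor-like model lowers the barrier by 1.6 kcal/mol; SMD lowers it by 1.5 kcal/mol. In the conductor-like model the barrier comes out 1.3 kcal/mol lower in acetonitrile than in toluene. The charges are IAO charges. The labelled atoms are C9, N6 and N2 of the three-atom chain and C5 and C7 of the reacting ring double bond; at them C9-C5 and N2-C7 form, C9-N6 goes from triple to double, C5-C7 drops to a single bond, and N6-N2 is drawn single on both sides. At the transition state the labelled atoms bear 0.24 e less charge, signs aside, than at the reactant end of the path. Of every 100 steps computed alike whose labelled atoms bear over 0.10 e less charge, signs aside, at the transition state, acetonitrile in the conductor-like model lowers the barrier in 31, leaves it about the same in 36 and raises it in 33: this step is one of the 31 with the lower barrier; in SMD acetonitrile lowers this step's barrier.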